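Start at the reactant end of the path, where no bond has begun to change and two separate molecules lie side by side: `Clc1ccc([C:3]#[N+:8][S-:5])cc1.C/[CH:6]=[CH:7]\C=O>>C[C@H:6]1[C:3](c2ccc(Cl)cc2)=[N:8][S:5][C@H:7]1C=O`. The step drawn here, read from left to right, is a 1,3-dipolar cycloaddition of a nitrile sulfide to an alkene.

On the left stands `[S-:5][N+:8]#[C:3]c1ccc(Cl)cc1`. Its three-atom chain runs from C3 through N8 to S5. C3 is drawn with a triple bond to N8, N8 carries a formal positive charge, and S5, at the open end of the chain, carries a formal negative charge and bears no other group. C3 bears a benzene ring with a chlorine atom para to the point of attachment. The partner, `C/[CH:6]=[CH:7]\C=O`, is an unsaturated aldehyde of four carbons. Its double bond joins C6 and C7, and each of these carbons carries one hydrogen. C6 bears a methyl group, C7 bears the aldehyde group, and the two groups are drawn cis across the double bond.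

Now read across to the product, `C[C@H:6]1[C:3](c2ccc(Cl)cc2)=[N:8][S:5][C@H:7]1C=O`. Two bonds form: C3-C6 joins the aryl-bearing carbon to the methyl-bearing carbon, and S5-C7 joins the sulfur to the carbon that bears the aldehyde group. So the three atoms of the chain and the two alkene carbons close a ring of five atoms, in the order C3, N8, S5, C7, C6. No bond breaks outright. Two bonds lose order: C3-N8 is drawn triple on the left and double on the right, and C6-C7 drops to a single bond. The nitrogen-sulfur link stays in place and is drawn single in the product. The formal charges on N8 and S5 are gone from the product as drawn. C3 keeps its aryl ring and now stands in a carbon-nitrogen double bond inside the ring. C6 and C7 are ring carbons with one hydrogen each, and each is drawn as a stereocentre, C6 with its methyl group and C7 with its aldehyde group. The carbon-oxygen double bond of the aldehyde and the carbon-chlorine bond stand unchanged at both ends of the step.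

How far have C3-C6 and S5-C7 come at the saddle point, on the path between its two ends?

Energies are electronic, at B3LYP-D3(BJ)/def2-SVP in the gas phase, counted from the complex of the two partners; how far a bond has come means the share made of its change in Wiberg bond order between the path's two ends. This step's barrier is 13.5 kcal/mol and its reaction energy -27.1 kcal/mol. The saddle point has C3-C6 at 2.21 Å (bond order 0.31) and S5-C7 at 2.78 Å (bond order 0.20). On the mean the two forming bonds have come 27% of their way at the saddle point; the 410 steps of its class computed alike show a median of 27%, eight of ten between 22% and 32%: this step lies inside that span. Of these steps the half with a reaction energy of -33.6 kcal/mol or under has its saddle points at a median of 26%, the other half at 29%: in this class the bonds have come less far at the saddle points of the more downhill steps; this step is of the less downhill half. Beside two other classes computed alike, from the most downhill on, each with its median reaction energy and the median of how far the bonds have come at its saddle points: this step's own class, 410 steps: -33.6 kcal/mol, 27%; 45 steps of the kind a 1,3-dipolar cycloaddition of an azimine to an alkene: -26.9 kcal/mol, 39%; 71 steps of the kind a 1,3-dipolar cycloaddition of nitrous oxide to an alkene: +0.9 kcal/mol, 42%. A next step of this step's class has 5 points to allow for around the class's median: eight of ten or more of its steps keep within that; less far the more downhill that next step is. With the geometries unchanged, a better level, ωB97M-V/def2-TZVP, gives this step a reaction energy of -38.5 kcal/mol. At ωB97M-V/def2-TZVP the median reaction energy for this step's class would be about -44 kcal/mol in place of -33.6 kcal/mol. At ωB97M-V/def2-TZVP the median reaction energy for the 1,3-dipolar cycloaddition of nitrous oxide to an alkene would be about -5 kcal/mol in place of +0.9 kcal/mol, so over half of the steps counted for it are downhill, not uphill.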